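Which bonds have to be made and which have to be broken, label by label, can be read from the drawn reaction: `N[CH2:6][N:7](O)[CH:4](N)[NH2:9]>>N/[CH:4]=[N:7]/O.N[CH2:6][NH2:9]`. The bonds that change in this step: a carbon-nitrogen bond forms, two carbon-nitrogen bonds break and a carbon-nitrogen single bond becomes a double bond; the members of its class, steps that start from one molecule, drawn from a public data set and recomputed here, share this pattern. Of a structure only the changing bonds, and which of them have an atom in common, decide on membership; 10 non-hydrogen atoms is the largest member's size.

C6-N9 has to be made, C6-N7 and C4-N9 have to be broken, and C4-N7 rises to a double bond. The reactant, `N[CH2:6][N:7](O)[CH:4](N)[NH2:9]`, is an open chain of seven non-hydrogen atoms: two carbons, four nitrogens and one oxygen. Three of the nitrogens are amino groups. The fourth, N7, stands at the centre of the molecule, bears the hydroxyl group and is bonded to both carbons, C6 and C4. C6 is a methylene carbon with one amino group of its own beside N7. C4 bears one hydrogen and two amino groups, and one of these two is the labelled N9, which has two hydrogens and is bonded to C4 alone. C4 is therefore joined to three nitrogens and C6 to two. At the saddle point the reacting atoms C6, N7, C4 and N9 make a ring of four atoms. One molecule gives two. One product, `N/[CH:4]=[N:7]/O`, has the new double bond C4-N7, between a carbon bearing a hydrogen and an amino group and a nitrogen bearing the hydroxyl group. The other product, `N[CH2:6][NH2:9]`, has the new bond C6-N9, and its methylene carbon carries two amino groups.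

The two barriers are taken from the minimum at the reactant end of the path; one level serves throughout, B3LYP-D3(BJ)/def2-SVP, for geometries and harmonic frequencies too; free energies are for an ideal gas at 1 atm, 298.15 K; in this class one molecule passes through the saddle point. The Gibbs free energy of activation is the electronic barrier plus the changes in zero-point energy and thermal enthalpy, plus the entropy term, which is minus the temperature times the change in entropy. In electronic energy the barrier is 65.0 kcal/mol, in free energy 60.4 kcal/mol: this step's correction comes to -4.6 kcal/mol. The entropy term alone comes to -0.8 kcal/mol: a single molecule keeps its translation and nearly all its rotation on the way to the saddle point. 156 steps of the class are counted: their median correction is -1.9 kcal/mol, and four of five run from -3.6 kcal/mol to -0.6 kcal/mol; this step's correction lies under that range. For a further step of the class: its electronic barrier less 1.9 kcal/mol, margin 1.7 kcal/mol: enough in at least four of five counted steps. 65.0 kcal/mol less 1.9 kcal/mol leaves 63.1 kcal/mol; computed: 60.4 kcal/mol; the gap, 2.7 kcal/mol, lies outside the margin.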